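You asked: how high is the barrier of this step, when one saddle point seems to carry so many numbers?

Start with the drawing: `Cl[C:8]1=[CH:7]C[CH:4]=[CH:1]1.COC(=O)C[CH:6]=[O:5]>>COC(=O)C[C@@H:6]1[C@H:4]2C[C@H:7]([C:8](Cl)=[CH:1]2)[O:5]1`. The chlorine sits on C8, between C7 and C1 in a five-membered ring, and a methylene group links C7 to C4. C6 is the aldehyde carbon, O5 is its oxygen, and a second methylene group joins C6 to the ester group. C4-C6 and C7-O5 form. C1-C8 rises to a double bond, while C4-C1, C8-C7 and C6-O5 each drop to a single bond.

As drawn, from left to right, this step is a hetero-Diels-Alder reaction of a diene with a heterodienophile.

The saddle point is the endo one, its reacting atoms forming a ring of six atoms.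

From the structures one would expect the aldehyde carbonyl to be a poor partner for the diene, because its pi bond is strong and polarized. With no Lewis acid present, the barrier should sit noticeably above those of ordinary all-carbon cycloadditions. The forecaster judged that the ring diene would still be an excellent one, with its ends held close together. The forecaster thought that the chlorine would not greatly change the height. It reasoned that the methylene group would insulate the ester group from the reacting carbon. The forecaster reasoned that losing the strong carbonyl pi bond would leave the reaction less exothermic than an all-carbon cycloaddition. It expected the bridged frame to cost energy too, with the reaction still running downhill.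

Now for the numbers: here the level is ωB97M-V/def2-TZVP//B3LYP-D3(BJ)/def2-SVP in the gas phase, energies are told in electronic energy and a barrier is measured from the separated molecules, save where something else is named. The calculation places the saddle point at a barrier of 19.0 kcal/mol above the separated molecules, in electronic energy at ωB97M-V/def2-TZVP//B3LYP-D3(BJ)/def2-SVP in the gas phase. On the height of the climb, the blind forecast of 26.0 kcal/mol for the barrier in electronic energy above the separated molecules at ωB97M-V/def2-TZVP//B3LYP-D3(BJ)/def2-SVP in the gas phase turned out 7.0 kcal/mol too high.

Now change the kind of energy. Zero-point energy is the vibrational energy that a molecule keeps even at absolute zero. Next comes a barrier of 21.4 kcal/mol above the separated molecules, in electronic energy with zero-point energy at ωB97M-V/def2-TZVP//B3LYP-D3(BJ)/def2-SVP in the gas phase. Enthalpy brings a barrier of 20.5 kcal/mol above the separated molecules, in enthalpy at ωB97M-V/def2-TZVP//B3LYP-D3(BJ)/def2-SVP in the gas phase. Free energy arrives at a barrier of 35.0 kcal/mol above the separated molecules, in free energy (harmonic, 1 atm) at ωB97M-V/def2-TZVP//B3LYP-D3(BJ)/def2-SVP in the gas phase. Treating the low modes after Grimme yields a barrier of 35.7 kcal/mol above the separated molecules, in free energy (low modes after Grimme, 1 atm) at ωB97M-V/def2-TZVP//B3LYP-D3(BJ)/def2-SVP in the gas phase. The other standard state shows a barrier of 33.1 kcal/mol above the separated molecules, in free energy (harmonic, 1 M) at ωB97M-V/def2-TZVP//B3LYP-D3(BJ)/def2-SVP in the gas phase in the harmonic treatment and a barrier of 33.8 kcal/mol above the separated molecules, in free energy (low modes after Grimme, 1 M) at ωB97M-V/def2-TZVP//B3LYP-D3(BJ)/def2-SVP in the gas phase in the Grimme treatment.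

All these counts start from the separated molecules. The other starting point is the complex that the two partners form. From there the calculation has a barrier of 25.7 kcal/mol above the complex of the two partners, in electronic energy at ωB97M-V/def2-TZVP//B3LYP-D3(BJ)/def2-SVP in the gas phase. The free-energy counterpart is a barrier of 29.9 kcal/mol above the complex of the two partners, in free energy (harmonic, 1 M) at ωB97M-V/def2-TZVP//B3LYP-D3(BJ)/def2-SVP in the gas phase.

The two zeros can also be compared directly. Counted from the complex of the two partners the barrier in electronic energy at B3LYP-D3(BJ)/def2-SVP in the gas phase is 9.5 kcal/mol higher than counted from the separated molecules. One caution: in a basis of this size each partner borrows the other's basis functions once the two are close, which lowers the complex and the transition state by a few kcal/mol against the separated molecules (basis-set superposition).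

Where does the step lead? The path shows a -6.9 kcal/mol reaction energy between the minima at the two ends of the path, in electronic energy at ωB97M-V/def2-TZVP//B3LYP-D3(BJ)/def2-SVP in the gas phase. The same path also has a -2.5 kcal/mol reaction energy between the minima at the two ends of the path, in electronic energy at B3LYP-D3(BJ)/def2-SVP in the gas phase. The step ends with a -14.4 kcal/mol reaction energy between the separate, relaxed molecules of the two sides, in electronic energy at ωB97M-V/def2-TZVP//B3LYP-D3(BJ)/def2-SVP in the gas phase. The blind forecast of -15.0 kcal/mol for the reaction energy in electronic energy between the separate, relaxed molecules of the two sides at ωB97M-V/def2-TZVP//B3LYP-D3(BJ)/def2-SVP in the gas phase turned out 0.6 kcal/mol too low, which counts as a hit.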